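The alkene `C[C:8](C)=[CH:6]C(F)(F)F` carries two methyl groups on C8 and a trifluoromethyl group on C6. Its counterpart `C[C:8](C)=[CH:6]OC(C)C` has the same two methyl groups on C8 and an isopropoxy group on C6. Each alkene meets `[CH:3]#[N+:5][CH2-:9]`, in which the nitrogen N5 stands between C3 and the methylene end C9. The first member is drawn as `[CH:3]#[N+:5][CH2-:9].C[C:8](C)=[CH:6]C(F)(F)F>>C[C:8]1(C)[CH:3]=[N:5][CH2:9][C@@H:6]1C(F)(F)F` and the second as `[CH:3]#[N+:5][CH2-:9].CC(C)O[CH:6]=[C:8](C)C>>CC(C)O[C@H:6]1[CH2:9][N:5]=[CH:3][C:8]1(C)C`. In each, C3-C8 forms and C9-C6 forms in the same step. The product `C[C:8]1(C)[CH:3]=[N:5][CH2:9][C@@H:6]1C(F)(F)F` contains a five-membered ring, as does `CC(C)O[C@H:6]1[CH2:9][N:5]=[CH:3][C:8]1(C)C`. The two reactions differ in one group and in nothing else, and that group sits directly on C6, an atom that acquires a new bond.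

From the structures alone, the forecaster reasoned that the barrier would depend mainly on how low the alkene's empty orbital would lie and how electrophilic C6 would be. It thought that the trifluoromethyl group would pull that orbital down and make C6 the electrophilic end for attack by C9, but it was probably mistaken about that end, which in such an alkene is normally the far carbon, C8. The forecaster argued that the isopropoxy group would push the same orbital up and give an electron-rich partner for an electron-rich dipole. The forecaster concluded that the trifluoromethyl member should have the lower barrier, and it also guessed how wide the gap between the two barriers should be.

For the calculated numbers, unless the sentence names something else, read every energy as electronic energy at ωB97M-V/def2-TZVP on geometries from B3LYP-D3(BJ)/def2-SVP in the gas phase and every barrier as measured from the separated molecules. The blind forecast that the trifluoromethyl member would have the lower barrier holds: the barrier in electronic energy above the separated molecules at ωB97M-V/def2-TZVP//B3LYP-D3(BJ)/def2-SVP in the gas phase for the isopropoxy member, 13.5 kcal/mol, is higher than that for the trifluoromethyl member, 5.8 kcal/mol. On the size of the separation, the blind forecast of 5.0 kcal/mol for the gap by which the trifluoromethyl member would lie below the other, both barriers taken in electronic energy above the separated molecules at ωB97M-V/def2-TZVP//B3LYP-D3(BJ)/def2-SVP in the gas phase, came out 2.7 kcal/mol too small. Stated from one member to the other, the barrier in electronic energy above the separated molecules at ωB97M-V/def2-TZVP//B3LYP-D3(BJ)/def2-SVP in the gas phase of the isopropoxy member lies 7.7 kcal/mol above that of the trifluoromethyl member. Beside these numbers, the barrier in electronic energy above the separated molecules at B3LYP-D3(BJ)/def2-SVP in the gas phase for the trifluoromethyl member, 2.6 kcal/mol, is lower than that for the isopropoxy member, 10.6 kcal/mol.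

Turning to the transition states, the bond orders are of Wiberg's kind, in the IAO basis and the charges are IAO charges, at B3LYP-D3(BJ)/def2-SVP. The transition state is early in both members. The varied group stands on C6. The bond to ask about is C9-C6, alongside C3-C8. C3-C8 and C9-C6 are about equally far along at the transition state of the isopropoxy member. For the evenness of the two bond changes, the synchronicity at the transition state of the trifluoromethyl member, 0.89, is smaller than that at the transition state of the isopropoxy member, 0.99. Across the pair, the two members are about the same in the mean share of their change in bond order that the two forming bonds have made and the charge on C3, all at the transition state. At the end of the step, the reaction energy in electronic energy between the separate, relaxed molecules of the two sides at ωB97M-V/def2-TZVP//B3LYP-D3(BJ)/def2-SVP in the gas phase for the trifluoromethyl member, -76.1 kcal/mol, is lower than that for the isopropoxy member, -72.2 kcal/mol.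

The charges on the reacting carbons remain to be compared. At C6, the atom bearing the varied group, the charge on C6 at the transition state of the isopropoxy member, 0.01 e, is more positive than that at the transition state of the trifluoromethyl member, -0.28 e. At C9, its bonding partner, the charge on C9 at the transition state of the trifluoromethyl member, -0.22 e, is more positive than that at the transition state of the isopropoxy member, -0.26 e. The remaining alkene carbon completes the comparison: the charge on C8 at the transition state of the isopropoxy member, -0.01 e, is more negative than that at the transition state of the trifluoromethyl member, 0.06 e. Does the charge on C8 at the transition state go along with the barrier here?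

In this pair the lower barrier in electronic energy above the separated molecules at ωB97M-V/def2-TZVP//B3LYP-D3(BJ)/def2-SVP in the gas phase goes with the more positive charge on C8 at the transition state.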